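In `CC(C)[S@:9](=[O:6])[S:3][CH2:1]c1ccc(Cl)cc1` an isopropyl group sits on the sulfinyl sulfur S9, which carries the oxygen O6 and is joined to a second sulfur, S3. S3 is bonded to the benzylic carbon C1, which bears the hydrogen H1 and a para-chlorophenyl ring. Read as drawn, the step is `CC(C)[S@:9](=[O:6])[S:3][CH2:1]c1ccc(Cl)cc1>>CC(C)[S:9][OH:6].Clc1ccc([CH:1]=[S:3])cc1`. As drawn, from left to right, this step is a syn elimination of a thiosulfinate over five centres, giving a thiocarbonyl compound and a sulfenic acid.

The drawing has H1-O6 form while H1-C1 and S3-S9 break. C1-S3 rises to a double bond, and S9-O6 drops to a single bond. At the transition state the reacting atoms form a ring of five atoms.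

From these structures alone, a forecaster might ask what the step should cost. The forecaster reasoned that the long sulfur bonds would let O6 approach H1 without difficulty. It judged the sulfur-sulfur bond intrinsically weak and reasoned that its cleavage would cost little. It expected conjugation with the aryl ring to stabilise the developing double bond at C1. The forecaster inferred its barrier estimate from these points. For the overall energy, the forecaster reasoned that a strong carbon-hydrogen bond and a weak sulfur-sulfur bond would give way to a moderately weak oxygen-hydrogen bond and a weak carbon-sulfur pi bond. It thought the thiocarbonyl product high in energy even with conjugation. The forecaster expected an uphill change in electronic energy.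

What follows is electronic energy at ωB97M-V/def2-TZVP on geometries from B3LYP-D3(BJ)/def2-SVP in the gas phase, with each barrier counted from the reactant at its lowest located minimum, wherever nothing else is named. The calculation places the saddle point at a barrier of 26.7 kcal/mol at ωB97M-V/def2-TZVP//B3LYP-D3(BJ)/def2-SVP in the gas phase, in electronic energy, above the reactant at its lowest located minimum. The blind forecast of 24.0 kcal/mol for the barrier in electronic energy above the reactant at its lowest located minimum at ωB97M-V/def2-TZVP//B3LYP-D3(BJ)/def2-SVP in the gas phase proved 2.7 kcal/mol too low.

The starting point of the count is a choice of its own. Taken from the minimum on the path itself, the same saddle point stands at a barrier of 24.6 kcal/mol at ωB97M-V/def2-TZVP//B3LYP-D3(BJ)/def2-SVP in the gas phase, in electronic energy, above the minimum at the reactant end of the path.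

The level of theory is the next thing to vary, with the geometries left as they are. On the geometries optimised at B3LYP-D3(BJ)/def2-SVP, the saddle point's and those of the minima on both sides, the barrier in electronic energy above the reactant at its lowest located minimum in the gas phase comes to 15.5 kcal/mol at B3LYP-D3(BJ)/def2-SVP, 20.4 kcal/mol at B3LYP-D3(BJ)/6-31G(d), 20.9 kcal/mol at M06-2X/6-31G(d), 19.1 kcal/mol at ωB97X-D/def2-SVP and 26.7 kcal/mol at ωB97M-V/def2-TZVP. Each entry can then be laid against the level of the geometries. Set against B3LYP-D3(BJ)/def2-SVP, B3LYP-D3(BJ)/6-31G(d)//B3LYP-D3(BJ)/def2-SVP raises the barrier, counted from the reactant at its lowest located minimum, by 4.9 kcal/mol; both barriers are in electronic energy in the gas phase. Set against B3LYP-D3(BJ)/def2-SVP, M06-2X/6-31G(d)//B3LYP-D3(BJ)/def2-SVP raises the barrier, counted from the reactant at its lowest located minimum, by 5.4 kcal/mol; both barriers are in electronic energy in the gas phase. Set against B3LYP-D3(BJ)/def2-SVP, ωB97X-D/def2-SVP//B3LYP-D3(BJ)/def2-SVP raises the barrier, counted from the reactant at its lowest located minimum, by 3.6 kcal/mol; both barriers are in electronic energy in the gas phase.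

One more variation of the barrier remains. At B3LYP-D3(BJ)/def2-SVP, in electronic energy, a conductor-like polarizable continuum model of acetonitrile in place of the gas phase moves the barrier, counted from the reactant at its lowest located minimum, by 0.1 kcal/mol: the two values count as about the same, and at B3LYP-D3(BJ)/def2-SVP, in electronic energy, the SMD (solvation model based on density) continuum model of acetonitrile in place of the gas phase moves the barrier, counted from the reactant at its lowest located minimum, by 0.5 kcal/mol: the two values count as about the same. At B3LYP-D3(BJ)/def2-SVP, in electronic energy, a conductor-like polarizable continuum model of toluene in place of the gas phase moves the barrier, counted from the reactant at its lowest located minimum, by 0.1 kcal/mol: the two values count as about the same, and at B3LYP-D3(BJ)/def2-SVP, in electronic energy, the SMD (solvation model based on density) continuum model of toluene in place of the gas phase moves the barrier, counted from the reactant at its lowest located minimum, by 0.4 kcal/mol: the two values count as about the same.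

That leaves where the step leads. The path ends with a 4.7 kcal/mol reaction energy at B3LYP-D3(BJ)/def2-SVP in the gas phase, in electronic energy, between the minima at the two ends of the path. The same two minima give a 14.8 kcal/mol reaction energy at ωB97M-V/def2-TZVP//B3LYP-D3(BJ)/def2-SVP in the gas phase, in electronic energy, between the minima at the two ends of the path. The two sides show a 20.3 kcal/mol reaction energy at ωB97M-V/def2-TZVP//B3LYP-D3(BJ)/def2-SVP in the gas phase, in electronic energy, between the separate, relaxed molecules of the two sides. The blind forecast of 12.0 kcal/mol for the reaction energy in electronic energy between the separate, relaxed molecules of the two sides at ωB97M-V/def2-TZVP//B3LYP-D3(BJ)/def2-SVP in the gas phase proved 8.3 kcal/mol too low.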